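In the reaction `CCC[C:4]#[N+:6][S-:5].COC(=O)O[CH:2]=[CH2:8]>>CCC[C:4]1=[N:6][S:5][CH2:8][C@H:2]1OC(=O)OC`, two bonds have to be made, C4-C2 and S5-C8, and none has to be broken outright. C2-C8, the double bond of the alkene `[CH2:8]=[CH:2]OC(=O)OC`, drops to a single bond. C4-N6, drawn as a triple bond in the nitrile sulfide `CCC[C:4]#[N+:6][S-:5]`, is drawn as a double bond in `CCC[C:4]1=[N:6][S:5][CH2:8][C@H:2]1OC(=O)OC`. In the nitrile sulfide the atoms run from C4 through N6 to S5, with the formal positive charge on N6 and the formal negative charge on S5. N6 and S5 stay bonded on both sides of the arrow. In the alkene, C2 bears the oxygen of the carbonate group and C8 is the methylene end. The new bonds join C4 to C2, the carbon with the oxygen, and S5 to C8. The propyl chain stays on C4 and the methyl carbonate group stays on C2. The product as drawn carries no formal charges and holds a five-membered ring with sulfur and nitrogen as neighbours.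

As drawn, from left to right, this step is a 1,3-dipolar cycloaddition of a nitrile sulfide to an alkene.

What the drawing leaves open concerns the path: where the transition state lies, how high the barrier is, and how the two new bonds change relative to each other. The path can now be followed from the reactant end. What follows is electronic energy at B3LYP-D3(BJ)/def2-SVP in the gas phase wherever nothing else is named, with each barrier counted from the complex of the two partners. Charges are IAO charges and bond orders are Wiberg bond orders in the IAO basis.

The atoms to look at are C4 and C2, and S5 and C8. In the calculation, 2% into the stretch of the path in which the bonds change, the electronic energy at B3LYP-D3(BJ)/def2-SVP in the gas phase stands at 8.0 kcal/mol above the complex of the two partners; C4-C2 is 2.67 Å long (bond order 0.04), S5-C8 is 2.97 Å long (0.07). Where does the transition state lie? The transition state lies at 40% of the stretch of the path in which the bonds change. What do C4-C2 and S5-C8 look like at that point? 40% into the stretch of the path in which the bonds change, the electronic energy at B3LYP-D3(BJ)/def2-SVP in the gas phase stands at 14.9 kcal/mol above the complex of the two partners; C4-C2 is 2.22 Å long (bond order 0.30), S5-C8 is 2.66 Å long (0.30). Is the transition state early or late? Judged by how far the bond changes have come, the transition state is early.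

How high is the climb to it? The climb comes out as a barrier of 14.9 kcal/mol in electronic energy above the complex of the two partners at B3LYP-D3(BJ)/def2-SVP in the gas phase. Beside it stands a barrier of 17.7 kcal/mol in electronic energy above the complex of the two partners at ωB97M-V/def2-TZVP//B3LYP-D3(BJ)/def2-SVP in the gas phase.

Do C4-C2 and S5-C8 change together or one after the other? At the transition state, C4-C2 and S5-C8 are about equally far along. C4-C2 reaches half of its change at 52% of the stretch of the path in which the bonds change, and S5-C8 reaches half of its change at 53% of that stretch. How many stages does the path have? Along the path the bonds change in one stage.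

Then C4-C2 and S5-C8 are the bonds to look at. 100% into the stretch of the path in which the bonds change, the electronic energy at B3LYP-D3(BJ)/def2-SVP in the gas phase stands at 21.6 kcal/mol below the complex of the two partners; C4-C2 is 1.58 Å long (bond order 0.93), S5-C8 is 2.10 Å long (0.89). The point at 100% of that stretch is not the path's end: its energy stands 10.9 kcal/mol above the minimum at the product end of the path. The calculation gives a -32.5 kcal/mol reaction energy in electronic energy between the minima at the two ends of the path at B3LYP-D3(BJ)/def2-SVP in the gas phase. This step's reaction energy is better taken from ωB97M-V/def2-TZVP, which on the same geometries gives -41.6 kcal/mol.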